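`C=N[CH:1]=[O:3].[CH3:6][CH:2]=[CH2:8]>>C=N[CH:1]1[O:3][CH2:8][CH2:2][CH2:6]1` shows a propene molecule and an aldehyde whose carbonyl carbon carries a methyleneamino group; the two close to a five-membered ring of four carbons and one oxygen. Three bonds form, C2-H6, C6-C1 and C8-O3, and one bond, C6-H6, breaks. In the naming used below, partner A is `[CH2:8]=[CH:2][CH3:6]`, which bears C2, C6, H6 and C8, and partner B is `C=N[CH:1]=[O:3]`, which bears C1 and O3. In the calculation the reactant end of the path is one complex in which the two partners lie side by side.

Reactant end of the path, transition state, product end: in that order, the named atoms' IAO charges, at B3LYP-D3(BJ)/def2-SVP, in e: H6 0.14, 0.26, 0.13; C6 -0.39, -0.32, -0.25; C1 0.33, 0.26, 0.18; O3 -0.41, -0.45, -0.42; C8 -0.31, -0.26, -0.04; C2 -0.11, -0.20, -0.25. H6 is a hydrogen of the methyl group of partner A and ends on the central carbon of the old alkene; of the three places it is at the transition state that H6 is most positive: by 0.12 e against the reactant end of the path, by 0.13 e against the product end. For the alkene and its methyl group counted as one fragment, partner A as a whole bears a net charge of +0.25 e at the transition state: it has given up that much negative charge to the other partner.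

Bond by bond, the Wiberg order (IAO basis, at B3LYP-D3(BJ)/def2-SVP) at the reactant end of the path, the transition state, the product end: C2-H6 0.00, 0.58, 0.95; C6-C1 0.00, 0.28, 0.97; C8-O3 0.00, 0.19, 0.95; C6-H6 0.95, 0.29, 0.00; C1-O3 1.83, 1.63, 0.95; C2-C8 1.95, 1.42, 1.01. C6-H6 is the methyl carbon-hydrogen bond, and C8-O3 joins the terminal methylene carbon of the alkene to the carbonyl oxygen; of the bonds that form or break, C6-H6, which breaks, has come furthest at the transition state, 70% of its change in bond order, and C8-O3, which forms, least, 20%. Over the bonds that form or break (C2-H6, C6-C1, C8-O3 and C6-H6), and not over those that only change their order, the synchronicity at the transition state comes to 0.69; at 1 all of them would have gone through the same share of their change in bond order. The reacting atoms C1, O3, C8, C2, H6 and C6 form a ring of six atoms at the transition state. In the mode that belongs to the single imaginary frequency of 956i cm-1 at the transition state, C6-H6 has the largest share of the stretching of the four forming and breaking bonds: 79%. For the passage of H6 and the closure of the oxygen-containing ring in the same step, the calculation gives a barrier in electronic energy above the separated molecules at ωB97M-V/def2-TZVP//B3LYP-D3(BJ)/def2-SVP in the gas phase that comes to 75.3 kcal/mol.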